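`C[CH2:9][OH:6].CC(C)(Br)[CH:7]=[O:2]`

C9 of the first partner carries a methyl group, O6 and H9, and O6 in turn carries H6. In the second partner C7 is an aldehyde carbon, doubly bonded to O2 and joined to a carbon that bears bromine and two methyl groups. The step as drawn is `C[CH2:9][OH:6].CC(C)(Br)[CH:7]=[O:2]>>C[CH:9]=[O:6].CC(C)(Br)[CH2:7][OH:2]`. As drawn, from left to right, this step is an uncatalysed transfer of two hydrogens from an alcohol to a carbonyl group. Two bonds form, H9-C7 and H6-O2, and two break, H9-C9 and O6-H6. C9-O6 rises to a double bond, and C7-O2 drops to a single bond.

From these structures the forecaster reasoned that no metal would be at hand to polarise the carbonyl group or to hold an alkoxide. The forecaster judged that ethanol would be a weak hydride donor and that H9-C9 would have to stretch while C7 rehybridised. The forecaster concluded that the barrier would be high. The proton transfer between the oxygens should be the easy motion, and the hydride transfer between the carbons should be the hard one. The forecaster argued that O6 would release H6 only once C9 had begun to take on carbonyl character. H9-C9 should therefore change before O6-H6, and the proton should follow in a single stage. The forecaster expected a central transition state, with the hydride half transferred in a roughly thermoneutral reaction.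

Here the level is B3LYP-D3(BJ)/def2-SVP in the gas phase, energies are told in electronic energy and a barrier is measured from the complex of the two partners, save where something else is named. By bond order is meant the Wiberg bond order in the IAO basis, by charge the IAO charge. The atoms to watch are H9 and H6, with their old partners C9 and O6 and their new partners C7 and O2. 4% into the stretch of the path in which the bonds change, the electronic energy at B3LYP-D3(BJ)/def2-SVP in the gas phase stands at 11.9 kcal/mol above the complex of the two partners; H9-C7 is 1.86 Å long (bond order 0.06), H6-O2 is 1.70 Å long (0.09), H9-C9 is 1.11 Å long (0.87), O6-H6 is 0.98 Å long (0.78).

Where does the transition state lie? The transition state lies at 52% of the stretch of the path in which the bonds change. On the place of this saddle point, the blind forecast that the transition state would be central holds: early or late is judged here by the bond orders: on average the four forming and breaking bonds have come 49% of their way at the transition state (early under 40%, late over 60%), which makes it central; the place on the way, in per cent of the stretch, is a second measure. How high is it? The calculation gives a barrier of 31.7 kcal/mol in electronic energy above the complex of the two partners at ωB97M-V/def2-TZVP//B3LYP-D3(BJ)/def2-SVP in the gas phase. Beside it stands a barrier of 28.2 kcal/mol in electronic energy above the complex of the two partners at B3LYP-D3(BJ)/def2-SVP in the gas phase. The blind forecast of 41.0 kcal/mol for the barrier in electronic energy above the complex of the two partners at B3LYP-D3(BJ)/def2-SVP in the gas phase came out 12.8 kcal/mol too high.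

Where along the stretch do H9-C9 and O6-H6 change? H9-C9 is half changed at 50% of the stretch of the path in which the bonds change, and O6-H6 is half changed at 53% of that stretch. The blind forecast that H9-C9 would change before O6-H6 along the path stays open: the calculation does not settle it. And the two bonds that form, H9-C7 and H6-O2? H9-C7 is half changed at 51% of the stretch of the path in which the bonds change, and H6-O2 is half changed at 53% of that stretch. How do the bonds at each transferred hydrogen stand at the saddle point? H9-C9 and H9-C7 are about equally far along at the transition state, and H6-O2 and O6-H6 are about equally far along at the transition state. The blind forecast that the path would run in one stage holds: the path has a single stage.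

Next, attention returns to H9-C7 and H6-O2, now beside H9-C9 and O6-H6. 99% into the stretch of the path in which the bonds change, the electronic energy at B3LYP-D3(BJ)/def2-SVP in the gas phase stands at 9.1 kcal/mol above the complex of the two partners; H9-C7 is 1.10 Å long (bond order 0.88), H6-O2 is 0.98 Å long (0.76), H9-C9 is 1.85 Å long (0.06), O6-H6 is 1.63 Å long (0.11). The path goes on beyond the point at 99% of that stretch: the energy there is still 12.1 kcal/mol above the minimum at the product end of the path. The step has a reaction energy of -3.0 kcal/mol in electronic energy between the minima at the two ends of the path at B3LYP-D3(BJ)/def2-SVP in the gas phase.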